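Start with what sits on the reacting atoms in `FC(F)c1ccc([C:8]2=[CH:3][C:6](=[O:7])[C:4](=[O:1])[O:5]2)cc1>>FC(F)c1ccc([C:8]([CH:3]=[C:6]=[O:7])=[O:5])cc1.[C-:4]#[O+:1]`.

As drawn, from left to right, this step is a loss of carbon monoxide from a furan-2,3-dione to an alpha-oxoketene.

The starting material `[O:7]=[C:6]1[CH:3]=[C:8](c2ccc(C(F)F)cc2)[O:5][C:4]1=[O:1]` is a five-membered ring of C8, C3, C6, C4 and O5, with O5 as its one ring oxygen. C8 carries the aryl group, a benzene ring with a difluoromethyl group at the para position, and C8 is also bonded to O5. Its neighbour C3 carries one hydrogen and no other substituent. C6 is a ketone carbon bearing O7. C4 is the carbonyl carbon of a cyclic ester: it bears O1 and is bonded to the ring oxygen O5. The two carbonyl groups stand side by side, joined through C4-C6, and the ring's carbon-carbon double bond is C3-C8.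

Two bonds break, O5-C4 and C4-C6, and both belong to C4. The ring is open in the product, and C4 and O1 form a separate molecule. C4-O1 rises to a triple bond, and that two-atom fragment is `[C-]#[O+]`. The other product is the open chain `[O:7]=[C:6]=[CH:3][C:8](=[O:5])c1ccc(C(F)F)cc1`. O5-C8 rises to a double bond, and C8 is now a ketone carbon that bears the aryl group. C3-C8 drops to a single bond and C6-C3 rises to a double bond. C3 keeps its hydrogen, and C6 now bears two double bonds, one to C3 and one to O7, as the ketene end of the chain. O7-C6 is drawn double on both sides. The aryl ring and its difluoromethyl group are drawn unchanged.

B3LYP-D3(BJ)/def2-SVP, gas phase, for energies, geometries and harmonic frequencies alike; in this class one molecule passes through the saddle point, and both barriers count from the reactant at its lowest located minimum.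

The energy that vibrations keep at absolute zero, the zero-point energy, differs between starting point and saddle point: that difference is added.

The barrier goes from 28.1 kcal/mol in electronic energy to 25.4 kcal/mol with zero-point energy: by -2.7 kcal/mol.

313 reactions counted for the class: a median correction of -2.8 kcal/mol, four in five between -3.0 kcal/mol and -2.5 kcal/mol.

What to try on a further reaction of the class: take off 2.8 kcal/mol, allow a margin of 0.3 kcal/mol; at least four cases in five stayed inside that.

What the median correction gives here, 25.3 kcal/mol, misses the computed 25.4 kcal/mol by 0.1 kcal/mol: inside the margin.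

How often such an estimate holds was counted on some computed cases of the class; for further cases it may hold less often.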